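Notes to self, groups on the reacting atoms in `C[Si](C)(C)O[C:5](=[CH2:2])[O:7][CH2:6]/[CH:8]=[CH:9]/C=O>>C[Si](C)(C)O[C:5]([CH2:2][C@H:9](C=O)[CH:8]=[CH2:6])=[O:7]`: C5 carries the trimethylsilyloxy group and O7, and it is double-bonded to the methylene end C2. O7 leads to the methylene carbon C6, C6 is joined to C8, C8 is double-bonded to C9, and C9 bears the formyl group.

C2-C9 forms and O7-C6 breaks. As drawn, C5-O7 gains double-bond character and C6-C8 rises to a double bond, while C2-C5 and C8-C9 each drop to a single bond. The transition state treated here has the reacting atoms in a ring of six atoms, a boat, with the formyl group s-trans.

The step drawn here, read from left to right, is a Claisen-type [3,3]-sigmatropic rearrangement of an allyl vinyl or allyl aryl ether, sulfide or amine.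

The forecaster reasoned that the silyloxy group would make C2 a strong nucleophilic end and, mistakenly, that the formyl group would make C9 the electron-poor end, which in this enal is the β carbon, C8. It expected that supposed pairing to bring the barrier below that of an unsubstituted allyl vinyl ether. The boat was thought to carry a penalty against the chair, and the s-trans formyl group was expected to be the relaxed arrangement. On the reaction energy, the forecaster reasoned that swapping the ketene acetal double bond and the ether link for a carbonyl and a new carbon-carbon single bond would pay strongly. It expected the lost conjugation of the enal to eat part of that gain, which would leave a clearly exothermic but moderated value.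

For everything below, the level is ωB97M-V/def2-TZVP//B3LYP-D3(BJ)/def2-SVP in the gas phase, the energies are given in electronic energy and a barrier is counted from the reactant at its lowest located minimum, unless something else is named. The calculation gives this saddle point a barrier of 28.0 kcal/mol in electronic energy above the reactant at its lowest located minimum at ωB97M-V/def2-TZVP//B3LYP-D3(BJ)/def2-SVP in the gas phase. The blind forecast of 24.0 kcal/mol for the barrier in electronic energy above the reactant at its lowest located minimum at ωB97M-V/def2-TZVP//B3LYP-D3(BJ)/def2-SVP in the gas phase was 4.0 kcal/mol too low.

From that bare electronic energy, the ladder goes on with a barrier of 26.6 kcal/mol in electronic energy with zero-point energy above the reactant at its lowest located minimum at ωB97M-V/def2-TZVP//B3LYP-D3(BJ)/def2-SVP in the gas phase. Enthalpy gives a barrier of 26.4 kcal/mol in enthalpy above the reactant at its lowest located minimum at ωB97M-V/def2-TZVP//B3LYP-D3(BJ)/def2-SVP in the gas phase. The free energy of activation is the free-energy gap between saddle point and reactant, the quantity that enters a rate. The climb in these terms comes to a barrier of 26.9 kcal/mol in free energy (harmonic, 1 atm) above the reactant at its lowest located minimum at ωB97M-V/def2-TZVP//B3LYP-D3(BJ)/def2-SVP in the gas phase. Changing the standard state gives a barrier of 26.9 kcal/mol in free energy (harmonic, 1 M) above the reactant at its lowest located minimum at ωB97M-V/def2-TZVP//B3LYP-D3(BJ)/def2-SVP in the gas phase. Treating the low modes gives a barrier of 26.8 kcal/mol in free energy (low modes after Grimme, 1 atm) above the reactant at its lowest located minimum at ωB97M-V/def2-TZVP//B3LYP-D3(BJ)/def2-SVP in the gas phase, and with the other standard state a barrier of 26.8 kcal/mol in free energy (low modes after Grimme, 1 M) above the reactant at its lowest located minimum at ωB97M-V/def2-TZVP//B3LYP-D3(BJ)/def2-SVP in the gas phase.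

Now the level of theory, on unchanged geometries: with the saddle point and the minima on both sides kept as optimised at B3LYP-D3(BJ)/def2-SVP, the barrier in electronic energy above the reactant at its lowest located minimum in the gas phase comes to 23.1 kcal/mol at B3LYP-D3(BJ)/def2-SVP, 21.2 kcal/mol at B3LYP-D3(BJ)/6-31G(d), 26.4 kcal/mol at PBE0-D3(BJ)/def2-SVP, 24.4 kcal/mol at PBE0-D3(BJ)/def2-TZVP and 28.0 kcal/mol at ωB97M-V/def2-TZVP. Set against the geometry's own level, in electronic energy in the gas phase, the change from B3LYP-D3(BJ)/def2-SVP to B3LYP-D3(BJ)/6-31G(d)//B3LYP-D3(BJ)/def2-SVP lowers the barrier, counted from the reactant at its lowest located minimum, by 1.9 kcal/mol. From the same reference, in electronic energy in the gas phase, the change from B3LYP-D3(BJ)/def2-SVP to PBE0-D3(BJ)/def2-SVP//B3LYP-D3(BJ)/def2-SVP raises the barrier, counted from the reactant at its lowest located minimum, by 3.3 kcal/mol. In a third comparison, in electronic energy in the gas phase, the change from B3LYP-D3(BJ)/def2-SVP to PBE0-D3(BJ)/def2-TZVP//B3LYP-D3(BJ)/def2-SVP raises the barrier, counted from the reactant at its lowest located minimum, by 1.3 kcal/mol.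

The path ends with a -31.0 kcal/mol reaction energy in electronic energy between the minima at the two ends of the path at ωB97M-V/def2-TZVP//B3LYP-D3(BJ)/def2-SVP in the gas phase. The geometry's own level has a -30.4 kcal/mol reaction energy in electronic energy between the minima at the two ends of the path at B3LYP-D3(BJ)/def2-SVP in the gas phase. The separate count has a -32.5 kcal/mol reaction energy in electronic energy between the reactant and the product, each at its lowest located minimum at ωB97M-V/def2-TZVP//B3LYP-D3(BJ)/def2-SVP in the gas phase. The blind forecast of -15.0 kcal/mol for the reaction energy in electronic energy between the reactant and the product, each at its lowest located minimum at ωB97M-V/def2-TZVP//B3LYP-D3(BJ)/def2-SVP in the gas phase was 17.5 kcal/mol too high.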